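`[C@H]1(Cc2cc[c:9]([OH:10])[c:7](-[c:6]3[c:5]([OH:1])ccc([cH:4]3)C[C@H]3CO3)[cH:2]2)CO1`

The part that moves is the bond C7-C6, with an aromatic ring at each end, and each ring carries a side chain ending in an epoxide. Here is the molecule:

`[C@H]1(Cc2cc[c:9]([OH:10])[c:7](-[c:6]3[c:5]([OH:1])ccc([cH:4]3)C[C@H]3CO3)[cH:2]2)CO1`

No bond forms or breaks: this is a rotation around the bond that joins two aromatic rings, through the flat form. Next to the axis, C9 bears a hydroxy group, C2 bears a hydrogen, C5 bears a hydroxy group and C4 bears a hydrogen. The origin of both energies and geometries is a neural network potential, OrbMol v2.

The forecaster, with only the drawing and the motion in hand, first set the side chains aside, as they sat para to the hydroxy groups and far from the axis. At the outset the forecaster pictured a twisted form with both hydroxy groups on the same side, one hydroxy hydrogen reaching toward the other oxygen or the face of the neighbouring ring. That contact, with the relief of ortho crowding, was expected to open the twist somewhat beyond that of plain biphenyl. At the top the forecaster saw oxygen-against-hydrogen contacts across the bay on both edges, each moderately strained, though oxygen is small and the ring hydrogen slightly positive. The hydroxy hydrogens could turn away, and the rings could splay and bend a little. Recovered conjugation was thought to pay back only part of that cost, while the hydrogen bond of the starting form was lost completely and added its full price to the barrier.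

The calculation traced this path. The twist of one ring against the other goes from about 55° at the outset to 0° at the top and to about 55° at the finish. The forecast of 57° for the twist at the start was about 2° too wide. At the top C9 faces C4 and C2 faces C5, and the dihedral angle C9-C7-C6-C5 measures 180° at the top. Where C9 passes C4, O10···H4 closes to 1.95 Å at the top, and on the edge where C2 faces C5, the closest contact at the top is H2···O1 at 1.95 Å. The angle C9-C7-C6 runs from 121° through 124° at the top to 121°. At the top C7-C6 reads 1.50 Å; it is 1.49 Å at the outset and 1.49 Å at the finish.

Now for the cost. Counting starts at the starting form, in gas-phase electronic energy, save where noted. The climb comes to a barrier of 8.0 kcal/mol in electronic energy. The path began from a single initial conformer. The same path carries a free energy barrier of 9.2 kcal/mol at 298 K (low modes after Grimme). The guess for the barrier in electronic energy, 7.5 kcal/mol, ended up 0.5 kcal/mol too low. The end lies at 0.4 kcal/mol in electronic energy against the start, which counts as level, and the free energy of the step at 298 K comes to 0.6 kcal/mol. The potential aims to copy ωB97M-V in def2-TZVPD. Keep the boundary of this work in view. Only this passage was computed, not the one that brings C9 past C5.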